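`CC(=O)N(C)[C:7]1=[CH:9][CH2:3][CH:1]=[CH:10][CH2:11]1`

C7, the ring neighbour of C11, bears a nitrogen that carries a methyl group and an acetyl group, while the ring neighbours of C3 are C9 and C1, each with a single hydrogen: `CC(=O)N(C)[C:7]1=[CH:9][CH2:3][CH:1]=[CH:10][CH2:11]1>>CC(=O)N(C)[c:7]1[cH:9][cH:3][cH:1][cH:10][cH:11]1.[H][H]`.

The step drawn here, read from left to right, is a loss of dihydrogen from a cyclohexa-1,4-diene to an arene.

What are the molecules on each side? On the left stands one molecule, the diene `CC(=O)N(C)[C:7]1=[CH:9][CH2:3][CH:1]=[CH:10][CH2:11]1`, a six-membered ring in which C3 and C11 are methylene carbons, linked through C9 and C7 on one side and through C1 and C10 on the other. On the right stand two molecules: the arene `CC(=O)N(C)[c:7]1[cH:9][cH:3][cH:1][cH:10][cH:11]1`, a six-membered ring with a hydrogen on each ring carbon except C7, and dihydrogen, `[H][H]`.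

Which bonds are gone, and which are new? Two bonds break, H3-C3 and C11-H11, one at each methylene carbon. One bond forms, H3-H11, between those two hydrogens.

What becomes of the ring bonds? C9-C7 and C10-C1 are the double bonds of the diene, and on the right they are ring bonds of the arene. C3-C9, C3-C1, C7-C11 and C11-C10 gain double-bond character.

A reaction energy is the difference between the separate, relaxed molecules of the two sides; electronic energies in the gas phase are used throughout; one set of geometries, optimised at B3LYP-D3(BJ)/def2-SVP, serves both levels. This step's reaction energy reads -2.3 kcal/mol at B3LYP/def2-SVP and -1.0 kcal/mol at B3LYP-D3(BJ)/def2-SVP: the reaction energy shifts by +1.3 kcal/mol. In this class, with 117 steps counted, the same change of level shifts the reaction energy by +1.3 kcal/mol in the median, by +1.2 kcal/mol to +1.9 kcal/mol in eight of ten; this step is among those counted and lies inside that span. With a further step of this class in hand, the reaction energy at B3LYP-D3(BJ)/def2-SVP is estimated as the one at B3LYP/def2-SVP plus 1.3 kcal/mol; the margin is 0.6 kcal/mol, as far as that span reaches from the median; it is the shift's spread that the margin measures: how near either level comes to the true value is another matter. Worked on this step, -2.3 kcal/mol plus 1.3 kcal/mol makes -1.0 kcal/mol: the value at B3LYP-D3(BJ)/def2-SVP, to the tenth.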